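`c1coc([C@@:6]2([N+:8](=[O:1])[O-:7])CCCCC[CH2:5]2)c1`

Which bonds change in this step, and what stands on each side of it?

One bond has to be made, H5-O7, and two have to be broken, H5-C5 and C6-N8, in the reaction as drawn: `c1coc([C@@:6]2([N+:8](=[O:1])[O-:7])CCCCC[CH2:5]2)c1>>[O:1]=[N:8][OH:7].c1coc([C:6]2=[CH:5]CCCCC2)c1`. As drawn, from left to right, this step is a five-centre loss of nitrous acid from a nitroalkane.

Start on the left, where there is a single molecule, a cycloheptane. Its ring atom C6 is bonded to N8 of a nitro group, to a carbon of a furan ring, to C5 and to a ring methylene carbon, and it carries no hydrogen. The furan carbon bonded to C6 is next to the furan oxygen. C5 is a methylene carbon with two hydrogens, and H5 is one of them. In the nitro group, N8 has a formal positive charge, O1 is doubly bonded to it, and O7 is singly bonded to it and has a formal negative charge.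

On the right there are two molecules. One is nitrous acid, with N8 doubly bonded to O1 and singly bonded to O7, and with the former H5 on O7; it is neutral and has no formal charges. The other is a cycloheptene bearing the furan ring on C6. H5 passes from C5 to O7, and N8 leaves C6 with both of its oxygens. C5-C6 rises to a double bond, the one double bond of the seven-membered ring. On the product side, C5 has one hydrogen and C6 has none.

A reaction energy is the difference between the separate, relaxed molecules of the two sides; the energies are electronic, in the gas phase; both levels are run on one set of geometries, from B3LYP-D3(BJ)/def2-SVP. This step's reaction energy reads 17.3 kcal/mol at B3LYP-D3(BJ)/def2-SVP and 10.7 kcal/mol at B3LYP-D3(BJ)/def2-TZVP: a shift of -6.6 kcal/mol. Over 66 counted steps of this class, shifts run from -7.0 kcal/mol to -5.4 kcal/mol in eight cases of ten, with a median of -6.1 kcal/mol; among those counted, this step lies inside that span. For a further step of this class, take 6.1 kcal/mol off the value at B3LYP-D3(BJ)/def2-SVP, and the result estimates its reaction energy at B3LYP-D3(BJ)/def2-TZVP, give or take 0.9 kcal/mol, as far as that span reaches from the median; such a margin covers the move from one level to the other and says nothing of the error left at the second. This step by the rule: 17.3 kcal/mol less 6.1 kcal/mol comes to 11.2 kcal/mol; the value computed at B3LYP-D3(BJ)/def2-TZVP is 10.7 kcal/mol; the difference, 0.5 kcal/mol, is inside the margin.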